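The forecaster thought first of a group transfer around a ring of six reacting atoms. What do the drawn structures themselves require? The reactant is `C#[C:3][C:4](=C)C[CH:7]=[C:5](N)[NH2:1]`, and the products are `[H]/[N:1]=[C:5](\N)[CH:7]1C[C:4]1=C` and `C#[CH:3]`. H1 sits on N1 in the reactant and on C3 in the product: N1-H1 breaks and C3-H1 forms. C4-C3 breaks, which sets the two-carbon fragment apart as a molecule of its own. C4-C7 forms, and a small carbon ring closes that keeps its methylene group on C4.

How costly should this be? The forecaster reasoned that the carbon-carbon bond to be given up would be a strong one. It reasoned that closing the small carbon ring should carry a price paid before the saddle point. The forecaster judged the nitrogen a reasonable giver of hydrogen, but it thought the alkyne carbon a poor taker. The forecaster concluded that the products should lie above the reactant. The forecaster expected a late transition state for that reason, with a high barrier. The hydrogen was expected to stand at equal distances from C3 and N1.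

What has to be known to test this? The geometry of the saddle point comes before anything else. The calculation gives C3-H1 at 1.67 Å and C4-C7 at 1.56 Å and N1-H1 at 1.08 Å and C4-C3 at 1.93 Å at the transition state.

Distances alone do not say how much of each bond is there, so a scale is needed: bond orders are Wiberg bond orders in the IAO basis and charges are IAO charges, at B3LYP-D3(BJ)/def2-SVP on the data set's geometries. On the two carbon-carbon bonds the calculation gives C4-C7 with a bond order of 0.85 at the transition state and C4-C3 with a bond order of 0.49. On the two bonds to hydrogen it gives N1-H1 with a bond order of 0.69 and C3-H1 with a bond order of 0.19. How large is each bond's share of its change? For the ring closure and the carbon-carbon cleavage: C4-C7 has made 85% of its change in bond order, and C4-C3 has made 56% of its change in bond order. For the hydrogen: N1-H1 has made 24% of its change in bond order, and C3-H1 has made 20% of its change in bond order. Comparing the carbon skeleton with the hydrogen: C4-C7 is further along than N1-H1 at the transition state, and at the transition state, C3-H1 is less advanced than C4-C3. Where does the charge sit on the atoms that hold the hydrogen? The calculation finds 0.27 e on H1 at the transition state, -0.42 e on N1 and -0.31 e on C3. As one figure for all four bonds: the four forming and breaking bonds have made 46% of their change in bond order on average.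

Now the energies, and a convention is needed for them: energies are given in electronic energy at B3LYP-D3/TZVP in the gas phase, unless something else is named, and a barrier is counted from the reactant as the data set optimised it on its own. The energies are the RGD1 data set's own, at B3LYP-D3/TZVP; the set assigned the saddle point to this reaction with a trained classifier and reports no path followed from it at a DFT level; bond orders and charges are ours, at B3LYP-D3(BJ)/def2-SVP on the data set's geometries. How do the two sides compare? The calculation gives a reaction energy of 38.1 kcal/mol in electronic energy at B3LYP-D3/TZVP in the gas phase (between the molecules of the two sides, each as the data set optimised it on its own). How high is the saddle point? The calculation gives an 87.0 kcal/mol barrier in electronic energy at B3LYP-D3/TZVP in the gas phase (above the reactant as the data set optimised it on its own). For the back reaction it gives a 48.9 kcal/mol reverse barrier in electronic energy at B3LYP-D3/TZVP in the gas phase (above the separate products, each as the data set optimised it on its own).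

What became of each guess? On the height: the blind forecast of 58.0 kcal/mol for the barrier in electronic energy at B3LYP-D3/TZVP in the gas phase (above the reactant as the data set optimised it on its own) came out 29.0 kcal/mol too low. On the character of the saddle point: the blind forecast that the transition state would be late does not hold: the saddle point is central. On the new bond to hydrogen: the blind forecast of 1.35 Å for C3-H1 at the transition state came out 0.32 Å too short. On the old bond to hydrogen: the forecast of 1.35 Å for N1-H1 came out 0.27 Å too long.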